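The question: for the step `CC[N:6]=[N+:4]=[N-:8].CC(=O)c1ccc([C:5]#[CH:3])cc1>>CC[n:6]1[n:4][n:8][cH:3][c:5]1-c1ccc(C(C)=O)cc1`, where along the path does the transition state lie, how high is the barrier, and what is the reaction energy?

N6-C5 and N8-C3 are the two bonds that have to be made. Nothing is drawn as broken outright, and the step joins two molecules into one with no atom lost. N6-N4 and N4-N8 link the three nitrogens of the azide and stay in place as ring bonds. C5-C3 is the triple bond of the alkyne in the drawing and a ring bond on the product side.

In the azide `CC[N:6]=[N+:4]=[N-:8]`, the ethyl group stands on N6, N4 carries the formal positive charge and N8 the formal negative charge. In the alkyne `[CH:3]#[C:5]c1ccc(C(C)=O)cc1`, C3 carries the hydrogen and C5 carries the benzene ring, which has the acetyl group at its para position. The ethyl group and the acetyl group take no part in the bond changes as drawn.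

N6 closes onto C5, so the ethyl group and the benzene ring end up on neighbouring ring atoms of `CC[n:6]1[n:4][n:8][cH:3][c:5]1-c1ccc(C(C)=O)cc1`. N8 closes onto C3, and N4 ends up between N6 and N8. Read around the new ring, the atoms run N6, N4, N8, C3, C5. The product has a five-membered ring of three nitrogens and two carbons, and it is drawn with the formal charges of the azide gone.

As drawn, from left to right, this step is a 1,3-dipolar cycloaddition of an azide to an alkyne.

Unless the sentence names something else, read every energy as electronic energy at B3LYP-D3(BJ)/def2-SVP in the gas phase and every barrier as measured from the complex of the two partners. By bond order is meant the Wiberg bond order in the IAO basis, by charge the IAO charge.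

The pairs to watch on the path are N6 with C5 and N8 with C3. The point at 25% of the stretch of the path in which the bonds change has an electronic energy at B3LYP-D3(BJ)/def2-SVP in the gas phase of 18.7 kcal/mol above the complex of the two partners, with 2.27 Å for N6-C5 (bond order 0.21), 2.17 Å for N8-C3 (0.28).

Where does the transition state lie? The transition state comes at 29% of the stretch of the path in which the bonds change.

How high is it? The calculation finds an 18.8 kcal/mol barrier above the complex of the two partners, in electronic energy at B3LYP-D3(BJ)/def2-SVP in the gas phase. Beside this barrier stands a 22.7 kcal/mol barrier above the complex of the two partners, in electronic energy at ωB97M-V/def2-TZVP//B3LYP-D3(BJ)/def2-SVP in the gas phase.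

How far have the forming bonds come at that saddle point? Early or late is judged here by the bond orders: on average the two forming bonds have come 22% of their way at the transition state (early under 40%, late over 60%), which makes it early; the place on the way, in per cent of the stretch, is a second measure. Along the path the bonds change in one stage.

Next on the path, N6-C5 and N8-C3 are the bonds to read again. The point at 76% of the stretch of the path in which the bonds change has an electronic energy at B3LYP-D3(BJ)/def2-SVP in the gas phase of 23.3 kcal/mol below the complex of the two partners, with 1.75 Å for N6-C5 (bond order 0.86), 1.56 Å for N8-C3 (1.05).

The path goes on beyond the point at 76% of that stretch: the energy there is still 43.9 kcal/mol above the minimum at the product end of the path. The step has a reaction energy of -67.2 kcal/mol between the minima at the two ends of the path, in electronic energy at B3LYP-D3(BJ)/def2-SVP in the gas phase.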